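The phenyl member: `C[C:7](=[O:8])/[CH:1]=[CH:3]\[O:2][C:6](=O)c1ccccc1>>C/[C:7]([O:8][C:6](=O)c1ccccc1)=[CH:1]/[CH:3]=[O:2]`

The hydrogen member: `C[C:7](=[O:8])/[CH:1]=[CH:3]\[O:2][CH:6]=O>>C/[C:7]([O:8][CH:6]=O)=[CH:1]/[CH:3]=[O:2]`

The two reactions drawn here belong to one class: read from left to right, each is a 1,5-shift of an acyl group between the two oxygens of an enol ester of a 1,3-dicarbonyl compound.

The single change between the two structures is the group on C6: a phenyl ring in the phenyl member, a hydrogen atom in the hydrogen member. C6 is the carbonyl carbon of the acyl group. It gains one bond and loses one, and the changed group sits directly on it. Nothing in the phenyl ring changes as drawn.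

Each reactant has the same chain. A methyl group stands on the ketone carbon C7, which carries O8 as its carbonyl oxygen. C7 is joined to C1, C1 is double-bonded to C3, and C3 carries O2, the ester oxygen that holds C6.

In both members O8-C6 forms and O2-C6 breaks, so the acyl group passes from O2 to O8. Along the chain, C7-C1 rises to a double bond, C3-O2 rises to a double bond, O8-C7 drops to a single bond and C1-C3 drops to a single bond.

Each product is again an enol ester: C3 and O2 now make an aldehyde group, and O8 on C7 holds the acyl group, benzoyl in the phenyl member and formyl in the hydrogen member.

A gap is called only where it is larger than 1.0 kcal/mol; all barriers here come from one level, B3LYP-D3(BJ)/def2-SVP, in the gas phase; a barrier means, for both members, the height above the reactant at its lowest located minimum; one set of geometries, from B3LYP-D3(BJ)/def2-SVP, serves both kinds of energy, and the harmonic frequencies come from there too; zero-point-corrected means that the zero-point energy of the harmonic vibrations is added to the electronic energy.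

In electronic energy, the phenyl member has a barrier of 19.5 kcal/mol and the hydrogen member one of 14.5 kcal/mol; the gap is 5.0 kcal/mol, and the lower barrier is the hydrogen member's.

For the phenyl member the barrier in the zero-point-corrected energy is 18.4 kcal/mol, for the hydrogen member it is 14.0 kcal/mol, a gap of 4.4 kcal/mol with the hydrogen member as the lower.

The barriers move by -1.1 kcal/mol for the phenyl member and by -0.5 kcal/mol for the hydrogen member between electronic energy and the zero-point-corrected energy; the gap between the two, counted as the hydrogen member's barrier less the phenyl member's, changes from -5.0 kcal/mol to -4.4 kcal/mol, by 0.6 kcal/mol.

For the 311 pairs counted in this class, which 235 reactions make up, barriers move by 0.6 kcal/mol in the median, gaps by 0.2 kcal/mol, each taken without its sign; in eight of ten pairs the gap moves by 0.3 kcal/mol at most; where the gap is called in electronic energy, in 175 pairs, the order holds in the zero-point-corrected energy in 168, turns in none and is too close to call in 7; this pair is one of those counted.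

With a further pair of the class in view, what the gap is in electronic energy serves as the estimate in the zero-point-corrected energy, and eight of ten stay within 0.3 kcal/mol of that; a single barrier is another matter: its median move, 0.6 kcal/mol, is at least twice the gap's, 0.2 kcal/mol; what is counted is what the change of the kind of energy does to a pair's gap, not the error of the harmonic treatment.

Worked on this pair: a move of 0.6 kcal/mol, beyond the allowance of 0.3 kcal/mol; the order of the two holds, with the hydrogen member the lower in electronic energy as in the zero-point-corrected energy.

How often such an estimate holds was counted on some computed cases of the class; for further cases it may hold less often.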